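I start from the page: `CO[C@H:2]([CH:5]=[CH2:6])[C@H:1](OC)[CH:9]=[CH2:8]>>CO/[CH:2]=[CH:5]/[CH2:6][CH2:8]/[CH:9]=[CH:1]/OC`.

The forecaster thought at once of the two methoxy groups. The forecaster noted that both stand on the carbons of the breaking bond.

The step drawn here, read from left to right, is a Cope rearrangement.

I read the drawing for myself now. C2 and C1 are joined to each other. Each carries a methoxy group and a vinyl group. On C2 the vinyl group runs through C5 out to C6. On C1 it runs through C9 out to C8. The two vinyl ends are C6 and C8. C6-C8 forms. C2-C1 breaks. C6-C5 drops to a single bond, and C9-C8 drops to a single bond. C5-C2 rises to a double bond, and C1-C9 rises to a double bond. I count six carbons in the new open chain: C2, C5, C6, C8, C9, C1. A methoxy group sits at each end of it.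

Now the forecaster's road, step by step. The forecaster reasoned that oxygen lone pairs should stabilise the allyl character growing on each half. A transition state with more of that bis-allyl shape would be looser than that of the parent without methoxy groups. The forecaster expected C2-C1 to be stretched further than usual. C6-C8 should still be fairly long at that point. The forecaster judged that two enol ethers with internal double bonds should lie clearly downhill of two terminal vinyl groups. That pull should bring the barrier well below the parent value. The forecaster concluded that the transition state would be central along the path. Both distances should lie far from their values at the two ends.

I commit to an order of questions: geometry, then bonds, then charge, then energy.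

Geometry comes up now. The saddle point carries a single imaginary frequency of 467i cm-1. The reacting atoms form a ring of six atoms, and its shape is chair. Along the path the bonds change in one stage.

I take the new bond. The path ends with a C6-C8 distance of 1.55 Å at the product end of the path. Back at the saddle point I read a C6-C8 distance of 2.34 Å at the transition state. The forecast of 2.15 Å for C6-C8 is 0.19 Å shorter than the calculated value.

I turn to the old bond. The path opens with a C2-C1 distance of 1.55 Å at the reactant end of the path. At the saddle point the optimised structure has a C2-C1 distance of 2.14 Å at the transition state. The forecast of 2.25 Å for C2-C1 is 0.11 Å longer than the calculated value and counts as a hit.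

Distances alone leave me short, and I want bond orders next. Here charges are IAO charges and bond orders are Wiberg bond orders in the IAO basis, at B3LYP-D3(BJ)/def2-SVP. The saddle point has a bond order of 0.31 for C6-C8 at the transition state and a bond order of 0.41 for C2-C1. On the C2 side I find a bond order of 1.31 for C5-C2 and a bond order of 1.56 for C6-C5. On the C1 side I find a bond order of 1.31 for C1-C9 and a bond order of 1.56 for C9-C8.

How far has each bond come? C6-C8 has made 31% of its change in bond order. C2-C1 has made 56% of its change in bond order. On average the two forming and breaking bonds stand at 44% of their change in bond order. The motion at the saddle point is the next thing I check. C6-C8 makes up 51% of the stretching of the two forming and breaking bonds in the imaginary mode. C2-C1 makes up 49% of the stretching of the two forming and breaking bonds in the imaginary mode. I also note a synchronicity of 0.72 at the transition state. The blind forecast that the transition state would be central holds: this is a central transition state.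

Charge gets one look, each atom beside itself. At a vinyl end I compare C6 with a charge of -0.27 e at the reactant end of the path with C6 with a charge of -0.28 e at the transition state. At a carbon of the breaking bond I compare C2 with a charge of 0.08 e at the reactant end of the path with C2 with a charge of 0.06 e at the transition state.

Energy remains, and I have kept it for the end. The setting, unless another is named: electronic energy with zero-point energy, ωB97M-V/def2-TZVP//B3LYP-D3(BJ)/def2-SVP, the gas phase, with a barrier measured from the reactant at its lowest located minimum. I set the two ends of the step against each other and get a -6.7 kcal/mol reaction energy at ωB97M-V/def2-TZVP//B3LYP-D3(BJ)/def2-SVP in the gas phase, in electronic energy with zero-point energy, between the reactant and the product, each at its lowest located minimum.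

Then the climb itself, which I go through one method at a time. With the saddle point and the minima on both sides kept as optimised at B3LYP-D3(BJ)/def2-SVP, the barrier in electronic energy with zero-point energy above the reactant at its lowest located minimum in the gas phase comes to 29.5 kcal/mol at B3LYP-D3(BJ)/def2-SVP, 31.3 kcal/mol at PBE0-D3(BJ)/def2-SVP, 31.2 kcal/mol at PBE0-D3(BJ)/def2-TZVP, 37.3 kcal/mol at ωB97X-D/6-311+G(d,p) and 38.3 kcal/mol at ωB97M-V/def2-TZVP. The blind forecast of 27.0 kcal/mol for the barrier in electronic energy with zero-point energy above the reactant at its lowest located minimum at ωB97M-V/def2-TZVP//B3LYP-D3(BJ)/def2-SVP in the gas phase lies 11.3 kcal/mol under the calculated value.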